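In `C=C[N:6]=[N+:1]=[N-:8].COB(OC)[C:3]#[CH:7]>>C=C[n:6]1[n:1][n:8][cH:7][c:3]1B(OC)OC` the bonds to be made are N6-C3 and N8-C7. As drawn, from left to right, this step is a 1,3-dipolar cycloaddition of an azide to an alkyne. The azide, `C=C[N:6]=[N+:1]=[N-:8]`, is a chain of three nitrogens. N6 carries a vinyl group, N1 in the middle has the formal positive charge, and N8 at the end has the formal negative charge. The alkyne, `[CH:7]#[C:3]B(OC)OC`, has two different ends: C3 carries a boron atom with two methoxy groups on it, and C7 carries a hydrogen. None of N1-N6, N1-N8 and C3-C7 comes apart, but each is drawn differently on the two sides: N1-N6 and N1-N8 are double bonds in the azide and ring bonds in the product, and C3-C7 is a triple bond in the alkyne and a ring bond in the product. What is new in the product, `C=C[n:6]1[n:1][n:8][cH:7][c:3]1B(OC)OC`, is a five-membered triazole ring of three nitrogens and two carbons, in which the boron-bearing C3 is bonded to the vinyl-bearing N6, and C7, with its hydrogen, is bonded to N8. Barriers from the complex of the two partners, in electronic energy, in the gas phase, on geometries optimised at B3LYP-D3(BJ)/def2-SVP. From B3LYP/def2-SVP to B3LYP-D3(BJ)/def2-SVP this step's barrier goes from 18.5 kcal/mol to 18.4 kcal/mol: by -0.1 kcal/mol. Of its class 93 steps are computed alike: for them that move has a median of -1.0 kcal/mol, and eight of ten lie between -1.9 kcal/mol and +0.4 kcal/mol: this step lies inside that span. The allowance is larger than the size of the class's median move, -1.0 kcal/mol, and carries more weight; for a next step of this class computed alike, add the class's median to its barrier at B3LYP/def2-SVP and allow 1.4 kcal/mol either way for the barrier at B3LYP-D3(BJ)/def2-SVP: in the class itself that held for eight of ten or more of the steps. With no median added, this step's two barriers, 18.5 kcal/mol and 18.4 kcal/mol, are 0.1 kcal/mol apart; once the median is added the distance is 0.9 kcal/mol (the sum: 17.5 kcal/mol): within the allowance; on this step the median added makes the miss larger, not smaller. This step is itself among the 93 steps counted.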